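The bonds to be made and broken can be read from the step as drawn: `Fc1ccc([N:5]=[N+:3]=[N-:2])cc1.N#CC[CH:6]=[CH2:4]>>N#CC[C@H:6]1[N:5](c2ccc(F)cc2)[N:3]=[N:2][CH2:4]1`. Two bonds form, N5-C6 and N2-C4. In the azide, N5 is the nitrogen that carries the fluorophenyl ring, N3 is the central nitrogen and N2 is the free terminal nitrogen. In the alkene, C6 carries the cyanomethyl group and C4 is the methylene end. The drawing marks no bond as lost: N5-N3 drops to a single bond and C6-C4 drops to a single bond. The ring of the product has five members, N5, N3, N2, C4 and C6, with a double bond between N3 and N2, the fluorophenyl ring on N5 and the cyanomethyl group on C6. The step drawn here, read from left to right, is a 1,3-dipolar cycloaddition of an azide to an alkene. At the saddle point the reacting atoms form a ring of five atoms.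

The saddle point and the minima on both sides were optimised at B3LYP-D3(BJ)/def2-SVP, and each other level is a single point on those structures. Three questions stand open. How high is the barrier at B3LYP-D3(BJ)/def2-SVP? What does going to PBE0-D3(BJ)/def2-SVP, M06-2X/def2-TZVP or ωB97X-D/def2-TZVP do to it? And what reaction energy does each level assign to the step? The level is B3LYP-D3(BJ)/def2-SVP in the gas phase, the energies are given in electronic energy and a barrier is counted from the separated molecules, unless something else is named.

The shifts come one level at a time, beginning with the level that shares the basis set of the geometry's own level. With B3LYP-D3(BJ)/def2-SVP as the reference, PBE0-D3(BJ)/def2-SVP//B3LYP-D3(BJ)/def2-SVP moves the barrier, counted from the separated molecules, by no more than 0.1 kcal/mol, in electronic energy in the gas phase: the two values count as about the same. The remaining two levels share one basis set between them. With B3LYP-D3(BJ)/def2-SVP as the reference, M06-2X/def2-TZVP//B3LYP-D3(BJ)/def2-SVP gives a barrier, counted from the separated molecules, that is 8.6 kcal/mol higher, in electronic energy in the gas phase. With B3LYP-D3(BJ)/def2-SVP as the reference, ωB97X-D/def2-TZVP//B3LYP-D3(BJ)/def2-SVP gives a barrier, counted from the separated molecules, that is 8.2 kcal/mol higher, in electronic energy in the gas phase.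

Now the barriers themselves, in the same order of levels. The calculation starts from a barrier of 11.8 kcal/mol above the separated molecules, in electronic energy at B3LYP-D3(BJ)/def2-SVP in the gas phase. Next in the sequence stands a barrier of 11.7 kcal/mol above the separated molecules, in electronic energy at PBE0-D3(BJ)/def2-SVP//B3LYP-D3(BJ)/def2-SVP in the gas phase. The third entry is a barrier of 20.4 kcal/mol above the separated molecules, in electronic energy at M06-2X/def2-TZVP//B3LYP-D3(BJ)/def2-SVP in the gas phase. The sequence closes with a barrier of 20.0 kcal/mol above the separated molecules, in electronic energy at ωB97X-D/def2-TZVP//B3LYP-D3(BJ)/def2-SVP in the gas phase.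

The reaction energies take the same order. The step as drawn carries a reaction energy that comes to -27.8 kcal/mol between the separate, relaxed molecules of the two sides, in electronic energy at B3LYP-D3(BJ)/def2-SVP in the gas phase. Next in the sequence stands a reaction energy that comes to -35.6 kcal/mol between the separate, relaxed molecules of the two sides, in electronic energy at PBE0-D3(BJ)/def2-SVP//B3LYP-D3(BJ)/def2-SVP in the gas phase. The third entry is a reaction energy that comes to -27.4 kcal/mol between the separate, relaxed molecules of the two sides, in electronic energy at M06-2X/def2-TZVP//B3LYP-D3(BJ)/def2-SVP in the gas phase. The sequence closes with a reaction energy that comes to -28.6 kcal/mol between the separate, relaxed molecules of the two sides, in electronic energy at ωB97X-D/def2-TZVP//B3LYP-D3(BJ)/def2-SVP in the gas phase.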